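`CO[C@H:1]1[C:5](=O)[CH:8]=[C:7]1c1cc(F)cc(F)c1`

Here is the reaction, and I want you to read it for the bonds that have to be made and broken among C1, C5, C7 and C8: `CO[C@H:1]1[C:5](=O)[CH:8]=[C:7]1c1cc(F)cc(F)c1>>CO/[CH:1]=[C:7](\c1cc(F)cc(F)c1)[CH:8]=[C:5]=O`. As drawn, from left to right, this step is an electrocyclic ring opening of a cyclobutenone to a vinylketene.

So what do you have on the left? A four-membered ring of carbon atoms, running C1, C5, C8, C7 and back to C1. C5 is the carbonyl carbon of that ring. C8 and C7 share the ring's double bond. C8 carries one hydrogen, and C7 carries the aryl group, a phenyl ring with two fluorine atoms, both meta to the carbon joined to C7. And C1? It is the one stereocentre as drawn, with a methoxy group and a hydrogen, and it is bonded to both C5 and C7.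

Which bonds change? C5-C1 breaks, and it is the one bond that is lost. No pair of atoms that starts out unbonded ends up bonded. C7-C1 rises to a double bond, C5-C8 rises to a double bond, and C8-C7 drops to a single bond.

What is new on the right? The four-membered ring is gone, and an open chain runs from C1 through C7 and C8 to C5. C1 has lost its stereocentre and keeps its methoxy group and hydrogen on a new alkene carbon. C5 now carries two double bonds, one to C8 and one to its oxygen. As drawn, the methoxy group and the aryl group stand on the same side of the new double bond at C1, and C8 stands across from the methoxy group. The methoxy group and the aryl ring themselves stay untouched.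

B3LYP-D3(BJ)/def2-SVP for energies, geometries and harmonic frequencies alike, an ideal gas at 298.15 K and 1 atm; in this class one molecule passes through the saddle point, and barriers count from the reactant at its lowest located minimum. A Gibbs free energy of activation adds to the electronic barrier the changes in zero-point energy, thermal enthalpy and, times minus the temperature, entropy. The barrier goes from 21.6 kcal/mol in electronic energy to 19.6 kcal/mol in free energy: by -2.0 kcal/mol. The entropy term alone comes to -0.3 kcal/mol: a single molecule keeps its translation and nearly all its rotation on the way to the saddle point. 606 reactions of the class are counted: their median correction is -1.8 kcal/mol, and four of five run from -2.4 kcal/mol to -1.3 kcal/mol; here it lies inside that range. For a further reaction of the class: its electronic barrier less 1.8 kcal/mol, margin 0.6 kcal/mol: enough in at least four of five counted reactions. Here: 21.6 kcal/mol less 1.8 kcal/mol leaves 19.8 kcal/mol, against 19.6 kcal/mol computed: 0.2 kcal/mol apart, inside the margin.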